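`CO/[C:8](=[N:2]\C)[N-:5][N+:3]#[C:7]c1ccccc1F`

How do I tell which bonds have to be made and which broken in this ring closure, with C7, N2, N3, N5 and C8 taking part?

Start by reading the labels on both sides of the step: `CO/[C:8](=[N:2]\C)[N-:5][N+:3]#[C:7]c1ccccc1F>>CO[c:8]1[n:2](C)[c:7](-c2ccccc2F)[n:3][n:5]1`.

The step drawn here, read from left to right, is a ring closure of an N-imidoyl nitrile imine to a 4H-1,2,4-triazole.

One bond is new on the product side: C7-N2. No bond is drawn as broken.

Now take the reactant atom by atom. It is an open chain with a reacting atom at each end of the stretch that closes. C8 carries a methoxy group, is doubly bonded to N2 and singly bonded to N5. N2 bears a methyl group. N5 carries the formal negative charge and is joined to N3, which carries the formal positive charge. N3 is triply bonded to C7, and C7 bears an ortho-fluorophenyl group.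

The product is a neutral five-membered ring of two carbons and three nitrogens. N3 and N5 carry no formal charge there. N2 has three bonds to carbon on the product side: to C7, to C8 and to its methyl group.

Write the product ring with alternating single and double bonds and compare it with the chain. C7-N3 drops to a double bond from the triple bond on the left. C8-N2 drops to a single bond. N5-C8 rises to a double bond.

Electronic energies in the gas phase are used throughout; reaction energies are differences between the reactant and the product, each at its lowest located minimum; both levels are run on one set of geometries, from B3LYP-D3(BJ)/def2-SVP.

From B3LYP/def2-SVP to B3LYP-D3(BJ)/def2-SVP this step's reaction energy goes from -49.0 kcal/mol to -51.7 kcal/mol: the reaction energy shifts by -2.7 kcal/mol.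

Within the class, over 65 counted steps, the median shift is -2.8 kcal/mol and eight of ten fall between -3.2 kcal/mol and -1.8 kcal/mol; this step, one of those counted, lies inside that span.

For a further step of this class, the reaction energy at B3LYP-D3(BJ)/def2-SVP is estimated as the one at B3LYP/def2-SVP less 2.8 kcal/mol, usually to within 1.0 kcal/mol (how far that span reaches from its median); what the margin covers is the shift's spread among the counted steps, not the error of either level.

This step by the rule: -49.0 kcal/mol less 2.8 kcal/mol comes to -51.8 kcal/mol; at B3LYP-D3(BJ)/def2-SVP the calculation gives -51.7 kcal/mol, 0.1 kcal/mol away, inside the margin; if the 2.8 kcal/mol is left out, the gap comes to 2.7 kcal/mol.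

How often such an estimate holds was counted on some computed cases of the class; for further cases it may hold less often.

On the same geometries the more reliable ωB97M-V/def2-TZVP gives this step a reaction energy of -59.9 kcal/mol.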